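Of the two bonds that have to form here, which one does the work at the saddle point? Let us put the step on the board: `[CH2:8]=[N+:3]=[N-:6].c1ccc(N=[C:2]=[S:9])cc1>>c1ccc(/N=[C:2]2/[CH2:8][N:3]=[N:6][S:9]2)cc1`. The step drawn here, read from left to right, is a 1,3-dipolar cycloaddition of a diazo compound to an isothiocyanate. Partner A is `[CH2:8]=[N+:3]=[N-:6]`, which bears N3, N6 and C8, and partner B is `[S:9]=[C:2]=Nc1ccccc1`, which bears C2 and S9.

We read the drawing atom by atom. The methylene carbon C8 sits at one end of the diazo unit and the terminal nitrogen N6 at the other, with N3 between them. In the isothiocyanate, C2 is the central carbon, bonded to S9 and to the nitrogen that carries the phenyl group. Two bonds form: C8-C2 and N6-S9. C8-N3 drops to a single bond and C2-S9 drops to a single bond. N3-N6 is drawn double on both sides. The product carries a five-membered ring, and the phenyl-bearing nitrogen stays outside it, still double-bonded to C2.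

So we have questions to put. Do the two new bonds grow in step? Which partner gives electrons? How high is the climb, and where does the step end?

We need one convention for the next part: by bond order is meant the Wiberg bond order in the IAO basis, by charge the IAO charge, at B3LYP-D3(BJ)/def2-SVP. The optimised saddle point has C8-C2 at 2.03 Å and N6-S9 at 2.94 Å at the transition state. At the other end, the ring closes with C8-C2 measuring 1.52 Å at the product end of the path and N6-S9 measuring 1.86 Å. Back at the saddle point, the bond order of C8-C2 at the transition state, 0.43, is larger than that of N6-S9, 0.14. How have the drawn multiple bonds fared there? We find C8-N3 with a bond order of 1.24 at the transition state, C2-S9 with a bond order of 1.61 and N3-N6 with a bond order of 2.46.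

How much of each change is done? C8-C2 stands at 45% of its change in bond order, and N6-S9 stands at 16% of its change in bond order. C8-C2 is further along than N6-S9 at the transition state. Now we follow the motion itself. The saddle point has a single imaginary frequency of 364i cm-1, and of the stretching of the two forming bonds in the imaginary mode, C8-C2 makes up 94%. Along the path C8-C2 changes before N6-S9, and the path runs in one stage.

Where between the two ends does this structure lie? The transition state is early.

Now the electrons. Partner A has given up 0.32 e of charge at the transition state, and partner B has taken up 0.32 e of charge at the transition state.

That leaves the energies, and we fix their terms: unless something else is named, barriers are counted from the complex of the two partners and given in electronic energy, in the gas phase, at ωB97M-V/def2-TZVP//B3LYP-D3(BJ)/def2-SVP. The calculation gives a barrier of 18.3 kcal/mol at ωB97M-V/def2-TZVP//B3LYP-D3(BJ)/def2-SVP in the gas phase, in electronic energy, above the complex of the two partners. Where does the step end? It closes with a -13.4 kcal/mol reaction energy at ωB97M-V/def2-TZVP//B3LYP-D3(BJ)/def2-SVP in the gas phase, in electronic energy, between the minima at the two ends of the path.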